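Take the groups at the reacting atoms, as they stand in this reaction: `CC(C)(C)/[CH:1]=[CH:6]/C(=[OH+])[C:4](Cl)=[CH2:7]>>CC(C)(C)[C@H:1]1[CH2:7][C+:4](Cl)C(O)=[CH:6]1`. As drawn, from left to right, this step is a Nazarov cyclisation.

What do you see at C1? A tert-butyl group and one hydrogen, and C1 is doubly bonded to C6. And at C6? One hydrogen, and on its other side the carbon of the protonated carbonyl group. That carbon has no label in the drawing, so call it the middle carbon. Now cross to its other side. C4 stands there, carrying a chlorine atom, and C4 is doubly bonded to C7, a methylene end with two hydrogens and no other group.

So you have an open chain of five carbons: C7, C4, the middle carbon, C6 and C1, with a double bond at each end and the protonated carbonyl group between them. Where is the formal positive charge in this molecule? On the oxygen, which carries one hydrogen.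

Which bonds change? The two ends of the chain meet, and the new bond C7-C1 forms. C7-C4 drops to a single bond, and C6-C1 drops to a single bond.

What is new in the product? A ring of five carbons has closed. C1 is now a stereocentre, with the tert-butyl group and its hydrogen. C4 carries the chlorine atom and the formal positive charge. The middle carbon carries a hydroxyl group and is doubly bonded to C6.

Geometries from B3LYP-D3(BJ)/def2-SVP; on them electronic energies in the gas phase, barriers from the reactant at its lowest located minimum. 16.8 kcal/mol at M06-2X/def2-TZVP, 16.6 kcal/mol at ωB97M-V/def2-TZVP: this step's barrier moves by -0.2 kcal/mol between the two. Of its class 130 steps are computed alike: for them that move has a median of -0.7 kcal/mol, and eight of ten lie between -1.4 kcal/mol and -0.2 kcal/mol: this step lies at the upper edge of that span. A next step of this class computed alike: its barrier at M06-2X/def2-TZVP plus the class's median, give or take 0.7 kcal/mol, is what to expect at ωB97M-V/def2-TZVP: it held in eight of ten or more of these steps. This step's own sum, 16.1 kcal/mol, misses its barrier at ωB97M-V/def2-TZVP by 0.5 kcal/mol: within the allowance; without the median added the miss is 0.2 kcal/mol; this step is one of the 130 steps counted.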